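Start at the reactant end, and take only what the drawing offers: `CCC(=O)[N-:2][N+:4](C)=[CH2:6].c1coc([C:9]#[CH:3])c1>>CCC(=O)[N:2]1[N:4](C)[CH2:6][CH:3]=[C:9]1c1ccco1`. As drawn, from left to right, this step is a 1,3-dipolar cycloaddition of an azomethine imine to an alkyne.

In `CCC(=O)[N-:2][N+:4](C)=[CH2:6]`, N2 carries the formal negative charge and is bonded to N4 and to the carbonyl carbon of the acyl group. N4 carries the formal positive charge and a methyl group, and a double bond joins it to C6, a methylene end. In `c1coc([C:9]#[CH:3])c1`, a triple bond joins C3 and C9; C3 is the terminal carbon with its hydrogen, and C9 bears the furan ring. Each of these statements can be checked atom by atom against the drawing, and that is the only kind of statement accepted here without a calculation.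

Two bonds form: C6-C3 and N2-C9. C6-N4, drawn double, drops to a single bond. C3-C9 stands as a triple bond on the left of the drawing and as a double bond on the right. The product, `CCC(=O)[N:2]1[C:9](c2ccco2)=[CH:3][CH2:6][N:4]1C`, holds a five-membered ring with its two nitrogen atoms side by side. The acyl group stays on N2, the methyl group on N4 and the furan ring on C9.

Heights and timing have to come from the calculation, and its terms have to be fixed in advance: unless something else is named, barriers are counted from the complex of the two partners and given in electronic energy, in the gas phase, at B3LYP-D3(BJ)/def2-SVP. Bonds get the same care: the bond orders are of Wiberg's kind, in the IAO basis.

Where on the path does the transition state lie? 25% of the stretch of the path in which the bonds change lies before the transition state. And what do C6-C3 and N2-C9 look like at that place? 25% of the way along the stretch of the path in which the bonds change, the electronic energy at B3LYP-D3(BJ)/def2-SVP in the gas phase lies 10.1 kcal/mol above the complex of the two partners; C6-C3 measures 2.15 Å (bond order 0.34), N2-C9 measures 2.60 Å (0.14). Which of these two bonds has come further there? At the transition state, N2-C9 is less advanced than C6-C3. How far have the bond changes come at this saddle point? Judged by how far the bond changes have come at the transition state, 23% on average (under 40% early, over 60% late), the transition state is early; the per cent of the stretch says where it lies on the way, which is another measure. And how high is the barrier? The calculation gives a barrier of 10.1 kcal/mol in electronic energy above the complex of the two partners at B3LYP-D3(BJ)/def2-SVP in the gas phase. Beside it stands a barrier of 13.5 kcal/mol in electronic energy above the complex of the two partners at ωB97M-V/def2-TZVP//B3LYP-D3(BJ)/def2-SVP in the gas phase.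

The path runs in one stage. Do C6-C3 and N2-C9 change together, or one after the other? Along the path C6-C3 changes before N2-C9. At which places does each bond reach the middle of its change? C6-C3 reaches half of its change at 32% of the stretch of the path in which the bonds change, and N2-C9 reaches half of its change at 69% of that stretch.

And late in the stretch, how do C6-C3 and N2-C9 stand? 97% of the way along the stretch of the path in which the bonds change, the electronic energy at B3LYP-D3(BJ)/def2-SVP in the gas phase lies 39.3 kcal/mol below the complex of the two partners; C6-C3 measures 1.52 Å (bond order 1.00), N2-C9 measures 1.57 Å (0.94). The point at 97% of that stretch is not the path's end: its energy stands 15.1 kcal/mol above the minimum at the product end of the path. For the whole step the calculation finds a reaction energy that comes to -54.4 kcal/mol in electronic energy between the minima at the two ends of the path at B3LYP-D3(BJ)/def2-SVP in the gas phase.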